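A forecaster working blind saw the drawn structures, the bonds that change, the level and the medium, and it saw none of the computed numbers. The step as drawn is `COC(=O)[C:2]1=[C:8](c2cccc([N+](=O)[O-])c2)[CH2:4][C:6](=[O:7])[CH2:3]1>>COC(=O)[C:2]([C:8](c1cccc([N+](=O)[O-])c1)=[CH2:4])=[CH2:3].[C-:6]#[O+:7]`. As drawn, from left to right, this step is a cheletropic loss of carbon monoxide from a cyclic ketone to a diene. The reactant is a ketone with a five-membered ring. The carbonyl carbon C6 carries O7 and is joined to the two methylene carbons C3 and C4, and these in turn are joined to the ring double bond between C2 and C8. C2 bears the ester group and C8 the nitrophenyl group. Both substituents therefore stand on the alkene carbons of the ring, and neither stands on a carbon that loses a bond. In the drawn change, C4-C6 and C3-C6 break, C4-C8 and C2-C3 rise to double bonds, C6-O7 rises to a triple bond, and C8-C2 drops to a single bond, while C6 and O7 leave as carbon monoxide.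

The forecaster reasoned that the ester group and the nitrophenyl group extend conjugation into the forming diene. It expected that conjugation to lower the energy of the developing pi system and to make the step somewhat easier than for the bare parent ring. The forecaster argued that neither group is attached to C6, so that no strong polar push should act on the bonds that break. The forecaster thought the step must be endothermic because two single bonds are traded for one pi bond plus free carbon monoxide. The forecaster judged that the barrier should reflect this bond breaking, with a reduction for the conjugative help. The transition state was expected to be asymmetric because the two ends of the ring are inequivalent. The forecaster expected the aryl-side bond C4-C6 to be stretched further than the ester-side bond C3-C6. Both bonds should be partly broken at that point, and the position on the path should be central.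

What follows is electronic energy at ωB97M-V/def2-TZVP on geometries from B3LYP-D3(BJ)/def2-SVP in the gas phase wherever nothing else is named, with each barrier counted from the reactant at its lowest located minimum. The overall change carries a reaction energy in electronic energy between the separate, relaxed molecules of the two sides at ωB97M-V/def2-TZVP//B3LYP-D3(BJ)/def2-SVP in the gas phase that comes to 25.2 kcal/mol. Next comes the climb to the saddle point: with the saddle point and the minima on both sides kept as optimised at B3LYP-D3(BJ)/def2-SVP, the barrier in electronic energy above the reactant at its lowest located minimum in the gas phase comes to 55.3 kcal/mol at B3LYP-D3(BJ)/def2-SVP, 53.6 kcal/mol at B3LYP-D3(BJ)/6-31G(d), 62.5 kcal/mol at PBE0-D3(BJ)/def2-SVP, 59.4 kcal/mol at ωB97X-D/6-311+G(d,p) and 56.1 kcal/mol at ωB97M-V/def2-TZVP. The blind forecast of 48.0 kcal/mol for the barrier in electronic energy above the reactant at its lowest located minimum at ωB97M-V/def2-TZVP//B3LYP-D3(BJ)/def2-SVP in the gas phase came out 8.1 kcal/mol too low.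

The optimised saddle point has a single imaginary frequency of 477i cm-1. Along the path the bonds change in one stage. On the aryl side the structures show C4-C6 measuring 1.53 Å at the reactant end of the path and C4-C6 measuring 2.19 Å at the transition state. The forecast of 2.28 Å for C4-C6 came out 0.09 Å too long, which counts as a hit. On the ester side they show C3-C6 measuring 1.53 Å at the reactant end of the path and C3-C6 measuring 2.08 Å at the transition state. The forecast of 2.15 Å for C3-C6 came out 0.07 Å too long, which counts as a hit. C4-C6 at the transition state, 2.19 Å, is longer than C3-C6, 2.08 Å. Of the stretching of the two breaking bonds in the imaginary mode, C4-C6 makes up 44%.

Bond orders are Wiberg bond orders in the IAO basis and charges are IAO charges, at B3LYP-D3(BJ)/def2-SVP. The saddle point carries a bond order of 0.36 for C4-C6 at the transition state and a bond order of 0.43 for C3-C6. Within the forming diene the computed values are a bond order of 1.45 for C4-C8, a bond order of 1.38 for C2-C3 and a bond order of 1.31 for C8-C2. The departing carbonyl unit has a bond order of 2.28 for C6-O7. Its carbon shows a charge of 0.39 e on C6 at the reactant end of the path and a charge of 0.22 e on C6 at the transition state. How far has the step come at the saddle point? C4-C6 stands at 63% of its change in bond order, and C3-C6 stands at 56% of its change in bond order. The two breaking bonds have made 60% of their change in bond order on average. The blind forecast that the transition state would be central holds: the transition state is central.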